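`CC(=O)[N-:8]/[N+:3](C)=[N:5]/C.CCOC(=O)[C:7]#[CH:6]`

The ring of atoms in which the bonds change holds five atoms at the saddle point: N8, N3 and N5 from one molecule, C7 and C6 from the other, in the reaction `CC(=O)[N-:8]/[N+:3](C)=[N:5]/C.CCOC(=O)[C:7]#[CH:6]>>CCOC(=O)[C:7]1=[CH:6][N:8](C(C)=O)[N:3](C)[N:5]1C`. The molecule with the three nitrogens is the azimine `C/N=[N+](\C)[N-]C(C)=O`, and its partner is the alkyne `C#CC(=O)OCC`, an ethyl ester. As drawn, from left to right, this step is a 1,3-dipolar cycloaddition of an azimine to an alkyne.

Start by reading along the azimine chain. N8 sits at one end, carries the formal negative charge and bears an acetyl group. N3 stands in the middle, carries the formal positive charge and bears a methyl group. N5 sits at the other end, bears a methyl group of its own and is drawn with a double bond to N3. Each nitrogen of the chain therefore has one carbon group on it, and the two ends differ: acetyl on one, methyl on the other.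

Now the alkyne. C7 is the inner carbon and bears the ethyl ester group, with the carbonyl carbon bonded straight to it. C6 is the terminal carbon and bears one hydrogen. The two ends of this triple bond differ as well.

Next, pair up the ends. Two bonds form: N5-C7 joins the methyl-bearing end of the chain to the ester-bearing carbon, and N8-C6 joins the acetyl-bearing end to the carbon with the hydrogen. No bond breaks as drawn. N5-N3 drops to a single bond. C7-C6 goes from a triple bond to a double bond and remains in the product as the one carbon-carbon double bond of the ring. N3-N8 is drawn as a single bond on both sides of the arrow. N3 takes no new bond to the alkyne; it keeps its methyl group and stays bonded to N5 and N8.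

Both formal charges are gone in the product. Each of the three nitrogens there has three single bonds, two within the chain or to a ring carbon and one to its own group. The ester stands on C7 beside the methyl-bearing N5, and the hydrogen stands on C6 beside the acetyl-bearing N8.

Energies are electronic, at B3LYP-D3(BJ)/def2-SVP in the gas phase, counted from the complex of the two partners; how far a bond has come means the share made of its change in Wiberg bond order between the path's two ends. The barrier comes to 10.4 kcal/mol, the reaction energy to -61.6 kcal/mol. The saddle point in numbers: N5-C7 2.42 Å (bond order 0.22) and N8-C6 1.96 Å (bond order 0.43). The 158 steps of its class, computed alike, have a median of 30% for how far the two forming bonds have come at the saddle point, and eight of ten lie between 28% and 32%; here it is 29% on the mean: this step lies at the lower edge of that span, within a point of its end. Cut in two at their median reaction energy, -51.5 kcal/mol, these steps stand so: the more downhill half has its saddle points at a median of 29%, the other half at 30%: within a point of each other: in this class the two halves do not part; this step is of the more downhill half. Beside two other classes computed alike, from the most downhill on, each with its median reaction energy and the median of how far the bonds have come at its saddle points: this step's class, 158 steps: -51.5 kcal/mol, 30%; a [2+2] cycloaddition of two ketenes to a 4-alkylidene beta-lactone (the diketene type), 251 steps: -30.8 kcal/mol, 33%; a [1,5]-sigmatropic hydrogen shift, 508 steps: -3.4 kcal/mol, 49%. A next step of this step's class has 2 points to allow for around the class's median: eight of ten or more of its steps keep within that.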